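The ring of atoms in which the bonds change at the saddle point has five members, and the drawn reaction names all of them: `CC(C)(C)[N+:5](=[CH2:9])[O-:1].C[C:6]#[C:2]C(F)(F)F>>CC(C)(C)[N:5]1[CH2:9][C:6](C)=[C:2](C(F)(F)F)[O:1]1`. As drawn, from left to right, this step is a 1,3-dipolar cycloaddition of a nitrone to an alkyne.

I read the structures the way I read any scheme before making something. The nitrone `[CH2:9]=[N+:5]([O-:1])C(C)(C)C` carries a tert-butyl group on N5, a methylene end at C9, a formal positive charge on N5 and a formal negative charge on O1. The alkyne `C[C:6]#[C:2]C(F)(F)F` has a methyl group on C6 and a trifluoromethyl group on C2. Two bonds form. C9-C6 joins the methylene end to the alkyne carbon with the methyl group, and O1-C2 joins the oxygen to the alkyne carbon with the trifluoromethyl group. C9-N5 drops to a single bond, and C6-C2, drawn triple on the left, is drawn double on the right. What comes out is `C[C:6]1=[C:2](C(F)(F)F)[O:1][N:5](C(C)(C)C)[CH2:9]1`, a five-membered ring in which O1 stays bonded to N5 and both formal charges are gone.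

The saddle point and the minima on both sides were optimised at B3LYP-D3(BJ)/def2-SVP in the gas phase, and every other level here is a single point on those geometries. What I want to know is practical. How high is the barrier at each level? What does each level give for the energy between the two sides? How far does each barrier stand from the one at the level of the optimisation?

For all that follows, energies are given in electronic energy at B3LYP-D3(BJ)/def2-SVP in the gas phase and a barrier is counted from the separated molecules, unless something else is named. Getting over the saddle point costs a barrier of 6.2 kcal/mol in electronic energy above the separated molecules at B3LYP-D3(BJ)/def2-SVP in the gas phase. The first single point carries a barrier of 8.7 kcal/mol in electronic energy above the separated molecules at ωB97X-D/def2-SVP//B3LYP-D3(BJ)/def2-SVP in the gas phase. The second single point carries a barrier of 12.0 kcal/mol in electronic energy above the separated molecules at ωB97X-D/6-311+G(d,p)//B3LYP-D3(BJ)/def2-SVP in the gas phase. The third single point carries a barrier of 9.9 kcal/mol in electronic energy above the separated molecules at PBE0-D3(BJ)/def2-TZVP//B3LYP-D3(BJ)/def2-SVP in the gas phase.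

Now the two ends of the step. The optimised structures give a reaction energy of -49.1 kcal/mol in electronic energy between the separate, relaxed molecules of the two sides at B3LYP-D3(BJ)/def2-SVP in the gas phase. The first single point comes to a reaction energy of -54.6 kcal/mol in electronic energy between the separate, relaxed molecules of the two sides at ωB97X-D/def2-SVP//B3LYP-D3(BJ)/def2-SVP in the gas phase. The second comes to a reaction energy of -48.2 kcal/mol in electronic energy between the separate, relaxed molecules of the two sides at ωB97X-D/6-311+G(d,p)//B3LYP-D3(BJ)/def2-SVP in the gas phase. The third comes to a reaction energy of -50.0 kcal/mol in electronic energy between the separate, relaxed molecules of the two sides at PBE0-D3(BJ)/def2-TZVP//B3LYP-D3(BJ)/def2-SVP in the gas phase.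

Now for the shifts in the barrier against the level of the optimisation, taken in the same order.

In electronic energy in the gas phase, the change from B3LYP-D3(BJ)/def2-SVP to ωB97X-D/def2-SVP//B3LYP-D3(BJ)/def2-SVP raises the barrier, counted from the separated molecules, by 2.5 kcal/mol. Next, in electronic energy in the gas phase, the change from B3LYP-D3(BJ)/def2-SVP to ωB97X-D/6-311+G(d,p)//B3LYP-D3(BJ)/def2-SVP raises the barrier, counted from the separated molecules, by 5.8 kcal/mol. Finally, in electronic energy in the gas phase, the change from B3LYP-D3(BJ)/def2-SVP to PBE0-D3(BJ)/def2-TZVP//B3LYP-D3(BJ)/def2-SVP raises the barrier, counted from the separated molecules, by 3.7 kcal/mol.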